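Look at the two structures before anything else. The methyl member is `C[CH2:8][CH:6](C[C:2](N)=[O:9])[OH:4]`, the hydrogen member is `N[C:2](C[CH:6]([OH:4])[CH3:8])=[O:9]`. In each, C6 carries the hydroxyl group O4-H4 and the carbon C8, and one methylene group links C6 to the amide carbon C2, which is double-bonded to O9. What has to happen between reactant and product? C8-C2 forms and C6-C8 breaks. O9-H4 forms and O4-H4 breaks. The product of the methyl member is `C[CH2:8][C:2](N)(C[CH:6]=[O:4])[OH:9]`, with an aldehyde at C6 and a hydroxyl group on C2. The six reacting atoms form a ring at the transition state.

Where does the one change sit? It sits on C8 itself, an atom that gives up one bond and takes on another. In the hydrogen member C8 is a methyl carbon. In the methyl member C8 bears a further methyl group, and the group handed from C6 to C2 is an ethyl group.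

What would you guess from the structures alone? The forecaster pictured a bridged arrangement in which the migrating carbon would carry some positive character. It reasoned that an added methyl group would donate electron density to that carbon and would stabilise it. It thought that the added group would also weaken the bond to the carbinol carbon. The forecaster expected a cost from bringing the ethyl group into the bridge, but it judged that the electronic help would outweigh that cost.

Now you need energies, and a convention for them: barriers are counted from the reactant as the data set optimised it on its own; unless something else is named they are given in electronic energy, in the gas phase, at B3LYP-D3/TZVP. The energies are the RGD1 data set's own, at B3LYP-D3/TZVP; the set assigned each saddle point to its reaction with a trained classifier and reports no path followed from any of them at a DFT level; bond orders and charges are ours, at B3LYP-D3(BJ)/def2-SVP on the data set's geometries. On the two barriers, the blind forecast that the methyl member would have the lower barrier does not hold: the barrier in electronic energy at B3LYP-D3/TZVP in the gas phase (above the reactant as the data set optimised it on its own) for the hydrogen member, 74.5 kcal/mol, and that for the methyl member, 74.7 kcal/mol, are about the same. The calculation also finds that the barrier in electronic energy at B3LYP-D3/TZVP in the gas phase (above the reactant as the data set optimised it on its own) of the methyl member and that of the hydrogen member lie 0.2 kcal/mol apart, which counts as about the same.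

Next, the transition states. One more convention: bond orders are Wiberg bond orders in the IAO basis and charges are IAO charges, at B3LYP-D3(BJ)/def2-SVP on the data set's geometries. The change stands on C8. The bonds to ask about are its own two. For the methyl member, at the transition state of the methyl member, C8-C2 is less advanced than C6-C8. For the hydrogen member, at the transition state of the hydrogen member, C8-C2 is less advanced than C6-C8. How do the two bonds to H4 compare? The calculation finds that at the transition state of the methyl member, O4-H4 and O9-H4 are about equally far along, and that at the transition state of the methyl member, C6-C8 is less advanced than O4-H4. In the other member, O4-H4 and O9-H4 are about equally far along at the transition state of the hydrogen member, and at the transition state of the hydrogen member, O4-H4 is further along than C6-C8. Setting the members side by side, the two members are about the same in the share of its change in bond order that C8-C2 has made, the share of its change in bond order that O9-H4 has made, the share of its change in bond order that C6-C8 has made, the share of its change in bond order that O4-H4 has made, the charge on C6, the charge on O4, the charge on H4, the charge on O9 and the charge on C2, all at the transition state. By the calculation, the transition state is late in both members.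

What differs, then? Look at the atom that bears the group: the charge on C8 at the transition state of the hydrogen member, -0.61 e, is more negative than that at the transition state of the methyl member, -0.43 e. Both charges are negative, so by this measure the guess that the migrating carbon would carry some positive character does not hold. And the energy of the step as a whole? The calculation finds that the reaction energy in electronic energy at B3LYP-D3/TZVP in the gas phase (between the molecules of the two sides, each as the data set optimised it on its own) for the hydrogen member, 19.7 kcal/mol, and that for the methyl member, 19.7 kcal/mol, are about the same.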